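`CC[N+:6](=[CH2:8])[O-:9].C[C:1]#[C:2]C1OCCO1`

The ring to watch has five atoms: C8, N6 and O9 from `C=[N+]([O-])CC`, C1 and C2 from `CC#CC1OCCO1`. As drawn, the whole reaction is `CC[N+:6](=[CH2:8])[O-:9].C[C:1]#[C:2]C1OCCO1>>CC[N:6]1[CH2:8][C:2](C2OCCO2)=[C:1](C)[O:9]1`. As drawn, from left to right, this step is a 1,3-dipolar cycloaddition of a nitrone to an alkyne.

I start with what sits where, the way I start with any pair of starting materials. In the first structure, N6 carries the ethyl group and a formal positive charge. It is double-bonded to the methylene carbon C8 and single-bonded to O9, which carries the formal negative charge. In the second structure, C1 and C2 are joined by a triple bond. C1 carries a methyl group, and C2 carries the ring with two oxygens, which stays as it is in the drawn product. In that product C8 is joined to C2 and O9 is joined to C1, so the atoms close up into a ring with N6 and O9 side by side, and the formal charges on N6 and O9 are gone.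

Two bonds form, C8-C2 and O9-C1. C8-N6 drops to a single bond. C2-C1 drops to a double bond. N6-O9 is drawn single on both sides.

The drawing tells me which atoms end up joined. Two things stay open from the drawing alone: where the top of the path lies, and how high it is.

For the numbers, the ground rules come now: the level is B3LYP-D3(BJ)/def2-SVP in the gas phase, the energies are given in electronic energy and a barrier is counted from the complex of the two partners, unless something else is named. In the same way, bond orders are Wiberg bond orders in the IAO basis and charges are IAO charges.

Where does the transition state lie? 43% of the stretch of the path in which the bonds change lies before the transition state. How far have the two forming bonds come there? Early or late is judged here by the bond orders: on average the two forming bonds have come 31% of their way at the transition state (early under 40%, late over 60%), which makes it early; the place on the way, in per cent of the stretch, is a second measure. How high is the barrier? The calculation gives a 15.7 kcal/mol barrier above the complex of the two partners, in electronic energy at B3LYP-D3(BJ)/def2-SVP in the gas phase. Beside it stands an 18.2 kcal/mol barrier above the complex of the two partners, in electronic energy at ωB97M-V/def2-TZVP//B3LYP-D3(BJ)/def2-SVP in the gas phase. The path has a single stage.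

On the path itself, the atoms to look at are C8 with C2 and O9 with C1. Once 43% of the stretch of the path in which the bonds change lies behind, the electronic energy at B3LYP-D3(BJ)/def2-SVP in the gas phase has come to 15.7 kcal/mol above the complex of the two partners; C8-C2 measures 2.16 Å (bond order 0.34), O9-C1 measures 2.15 Å (0.29). Stay with C8-C2 and O9-C1 for the next point. Once 75% of that stretch lies behind, the energy has come to -2.6 kcal/mol; C8-C2 measures 1.72 Å (bond order 0.82), O9-C1 measures 1.80 Å (0.70).

At 75% of that stretch the path is not yet at its end: the energy there lies 39.8 kcal/mol above the minimum at the product end of the path. For the whole step there is a reaction energy that comes to -42.4 kcal/mol between the minima at the two ends of the path, in electronic energy at B3LYP-D3(BJ)/def2-SVP in the gas phase.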